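Exam question: trace the reaction of `C=[N+]([O-])c1ccccc1` with `C#Cc1ccccn1` along its path, and state where the transition state lies and how the new bonds change in sequence.

Answer: at the reactant end of the path the two partners carry their bonds as drawn, and the reaction to follow is `c1ccc([N+:5](=[CH2:6])[O-:3])cc1.c1ccc([C:2]#[CH:4])nc1>>c1ccc([N:5]2[CH2:6][CH:4]=[C:2](c3ccccn3)[O:3]2)cc1`. As drawn, from left to right, this step is a 1,3-dipolar cycloaddition of a nitrone to an alkyne.

In the nitrone, N5 bears the phenyl ring, O3 and the methylene carbon C6. C6-N5 is drawn as a double bond, with a formal positive charge on N5 and a formal negative charge on O3. In the alkyne, C4 is the terminal carbon with its hydrogen, and C2 bears the pyridine ring at the ring carbon next to the ring nitrogen, with C4-C2 drawn as a triple bond.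

Two bonds form: C6-C4 joins the methylene carbon to the terminal alkyne carbon, and O3-C2 joins the oxygen to the carbon that bears the pyridine ring. C6-N5 drops to a single bond, and C4-C2 is a double bond in the drawn product. The new ring there has five atoms, joined N5, C6, C4, C2, O3, and it keeps the phenyl ring on N5 and the pyridine ring on C2.

What follows is electronic energy at B3LYP-D3(BJ)/def2-SVP in the gas phase, with each barrier counted from the complex of the two partners, wherever nothing else is named. Throughout, the bond orders are of Wiberg's kind, in the IAO basis.

Where on the path does the transition state lie? The transition state comes at 32% of the stretch of the path in which the bonds change. The atoms to look at there are C6 and C4, O3 and C2. 32% into the stretch of the path in which the bonds change, the electronic energy at B3LYP-D3(BJ)/def2-SVP in the gas phase stands at 9.4 kcal/mol above the complex of the two partners; C6-C4 is 2.13 Å long (bond order 0.37), O3-C2 is 2.32 Å long (0.20). For this saddle point the calculation gives a barrier of 9.4 kcal/mol above the complex of the two partners, in electronic energy at B3LYP-D3(BJ)/def2-SVP in the gas phase, and beside it stands a barrier of 13.5 kcal/mol above the complex of the two partners, in electronic energy at ωB97M-V/def2-TZVP//B3LYP-D3(BJ)/def2-SVP in the gas phase.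

Which of the two new bonds has come further at the transition state? At the transition state, C6-C4 is further along than O3-C2. How early or late is that transition state? Early or late is judged here by the bond orders: on average the two forming bonds have come 27% of their way at the transition state (early under 40%, late over 60%), which makes it early; the place on the way, in per cent of the stretch, is a second measure.

Do C6-C4 and O3-C2 change together or one after the other? Along the path C6-C4 changes before O3-C2. C6-C4 reaches half of its change at 40% of the stretch of the path in which the bonds change, and O3-C2 reaches half of its change at 65% of that stretch. Along the path the bonds change in one stage.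

Then the bonds to look at are again C6-C4 and O3-C2. 98% into the stretch of the path in which the bonds change, the electronic energy at B3LYP-D3(BJ)/def2-SVP in the gas phase stands at 36.0 kcal/mol below the complex of the two partners; C6-C4 is 1.54 Å long (bond order 0.99), O3-C2 is 1.47 Å long (0.94). The point at 98% of that stretch is not the path's end: its energy stands 11.7 kcal/mol above the minimum at the product end of the path. The step has a reaction energy that comes to -47.7 kcal/mol between the minima at the two ends of the path, in electronic energy at B3LYP-D3(BJ)/def2-SVP in the gas phase.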